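What can be read off the drawings before any energy is asked for? The dipole `[CH:8]#[N+:6][NH-:9]` has three heavy atoms in a row: C8 bears one hydrogen, N6 in the middle carries the formal positive charge, and N9 carries one hydrogen and the formal negative charge. The alkyne `COc1ccc([C:3]#[CH:4])cc1` has a hydrogen on C4 and a benzene ring on C3, with a methoxy group at the opposite corner of that ring. Two bonds form, C8-C3 and N9-C4, and the reacting atoms make a ring of five atoms at the transition state. The product is `COc1ccc(-[c:3]2[cH:8][n:6][nH:9][cH:4]2)cc1`, with the aryl group on C3 between C8 and C4.

How high should the climb be? The forecaster reasoned that the aryl group would concentrate the alkyne's occupied orbital on C4, so that the better pairing should put C8 on C4. The forecaster thought that joining C8 to C3 would give up some orbital matching. It reasoned that an unsubstituted dipole of this kind should react readily, and it expected a barrier somewhat above that of the other orientation. For the reaction energy, the forecaster argued that trading the pi bonds of a high-energy dipole and one of the alkyne for two sigma bonds and a pyrazole ring should release a great deal of energy.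

A number needs its convention stated: energies are given in electronic energy at ωB97M-V/def2-TZVP//B3LYP-D3(BJ)/def2-SVP in the gas phase, unless something else is named, and a barrier is counted from the separated molecules. For this saddle point the calculation finds a 10.4 kcal/mol barrier in electronic energy above the separated molecules at ωB97M-V/def2-TZVP//B3LYP-D3(BJ)/def2-SVP in the gas phase. The blind forecast of 13.0 kcal/mol for the barrier in electronic energy above the separated molecules at ωB97M-V/def2-TZVP//B3LYP-D3(BJ)/def2-SVP in the gas phase was 2.6 kcal/mol too high.

From where else can one count? The two partners form a complex, and from it the same saddle point stands as a 13.6 kcal/mol barrier in electronic energy above the complex of the two partners at ωB97M-V/def2-TZVP//B3LYP-D3(BJ)/def2-SVP in the gas phase. At the geometry's own level, counted from the complex of the two partners the barrier in electronic energy at B3LYP-D3(BJ)/def2-SVP in the gas phase is 4.4 kcal/mol higher than counted from the separated molecules. One caution: in a basis of this size each partner borrows the other's basis functions once the two are close, which lowers the complex and the transition state by a few kcal/mol against the separated molecules (basis-set superposition).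

What do other levels give on the same structures? Side by side, keeping the structures of the saddle point and of the minima on both sides as B3LYP-D3(BJ)/def2-SVP gave them, the barrier in electronic energy above the separated molecules in the gas phase is 7.9 kcal/mol at B3LYP-D3(BJ)/def2-SVP, 11.6 kcal/mol at B3LYP/6-31G(d), 9.9 kcal/mol at B3LYP-D3(BJ)/def2-TZVP, 10.3 kcal/mol at ωB97X-D/def2-SVP and 10.4 kcal/mol at ωB97M-V/def2-TZVP.

There remains the energy of the whole step. The blind forecast of -73.0 kcal/mol for the reaction energy in electronic energy between the separate, relaxed molecules of the two sides at ωB97M-V/def2-TZVP//B3LYP-D3(BJ)/def2-SVP in the gas phase was 36.6 kcal/mol too high.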